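Student: How high is the barrier when `[H]/N=C\O` and `CNC=O` join to give `CNN[C@H](O)C=O`, and what does the saddle point look like?

Tutor: Let me take you through it as a forecaster did who had only the drawings to go on. What lay before it were the two reactants, the one product and the list of bonds that change. It had none of the calculated energies or lengths. With labels the step is `[H]/[N:5]=[CH:2]\O.C[NH:6][CH:9]=O>>C[NH:6][NH:5][C@H:2](O)[CH:9]=O`. In the reactants N5 and C2 share a double bond, and N6 is bonded to C9, the carbon of the formyl group. In the product C9-C2 is a new bond, N6-N5 is a new bond, and N6-C9 is lost. The four reacting atoms make a ring of four at the saddle point.

The forecaster reasoned that this is a four-centre exchange with nothing to keep the four atoms in place. It thought that such an exchange is forbidden in the orbital sense. The forecaster argued that the bond to be cut is stiffened by the sharing of the nitrogen lone pair with the carbonyl group. It reasoned that the hydroxyl group on C2, the lone pair on N5 and the methyl group on N6 would help without making up for that cost. The barrier was therefore expected to be very high. For the geometry, the forecaster pictured N6-C9 as considerably stretched. It thought that N6-N5 would be engaged though beyond its final length. The forecaster judged that the product gives up the amide's stabilisation for an ordinary carbon-carbon bond, so it expected a transition state placed centrally between the two sides.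

Now the calculation. For the geometry of the four-membered ring it gives 1.78 Å for C9-C2 and 1.99 Å for N6-N5 and 1.58 Å for N6-C9 at the transition state. A word on definitions: the charges are IAO charges and the bond orders are of Wiberg's kind, in the IAO basis, at B3LYP-D3(BJ)/def2-SVP on the data set's geometries. On the three forming and breaking bonds one by one: C9-C2 has made 61% of its change in bond order at the transition state, N6-N5 has made 47% of its change in bond order, and N6-C9 has made 36% of its change in bond order. For the ring as a whole: on average the three forming and breaking bonds stand at 48% of their change in bond order. For the fourth side of the ring the calculation gives C2-N5 with a bond order of 1.26.

Next the energies, and a convention for them: what follows is electronic energy at B3LYP-D3/TZVP in the gas phase wherever nothing else is named, with each barrier counted from the separate reactants, each as the data set optimised it on its own. The RGD1 data set gives the energies, at B3LYP-D3/TZVP; ours, on the set's geometries, are the bond orders and charges, at B3LYP-D3(BJ)/def2-SVP; the set assigned the saddle point to this reaction with a trained classifier, and it reports no path followed from it at a DFT level. For the climb the calculation gives a barrier of 79.7 kcal/mol in electronic energy at B3LYP-D3/TZVP in the gas phase (above the separate reactants, each as the data set optimised it on its own). Between the two sides it gives a reaction energy in electronic energy at B3LYP-D3/TZVP in the gas phase (between the molecules of the two sides, each as the data set optimised it on its own) that comes to 29.8 kcal/mol. For the way back it gives a reverse barrier of 49.9 kcal/mol in electronic energy at B3LYP-D3/TZVP in the gas phase (above the product as the data set optimised it on its own).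

That leaves the verdicts, item by item. On the barrier: the blind forecast of 62.0 kcal/mol for the barrier in electronic energy at B3LYP-D3/TZVP in the gas phase (above the separate reactants, each as the data set optimised it on its own) came out 17.7 kcal/mol too low. On the place of the saddle point between the two sides: the blind forecast that the transition state would be central holds: the transition state is central. On the nitrogen-nitrogen distance: the blind forecast of 1.95 Å for N6-N5 at the transition state came out 0.04 Å too short, which counts as a hit. On the amide bond: the forecast of 2.05 Å for N6-C9 came out 0.47 Å too long.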